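Start with what sits on the reacting atoms. In `C/[C:3](C1OCCO1)=[S+:5]\[O-:9]`, C3 carries a methyl group and a dioxolane ring, a ring of two oxygens and three carbons, attached through the carbon that stands between its two oxygens. C3 is double-bonded to S5, which bears the formal plus charge, and S5 is single-bonded to O9, which bears the formal minus charge. In `COC(=O)[CH:7]=[CH2:1]`, C7 carries the methyl ester group and one hydrogen, and its double-bond partner C1 is a methylene end with two hydrogens. The whole change as drawn is `C/[C:3](C1OCCO1)=[S+:5]\[O-:9].COC(=O)[CH:7]=[CH2:1]>>COC(=O)[C@@H:7]1[C@:3](C)(C2OCCO2)[S:5][O:9][CH2:1]1`.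

As drawn, from left to right, this step is a 1,3-dipolar cycloaddition of a sulfine (a thiocarbonyl oxide) to an alkene.

Two bonds form. C3-C7 joins the sulfine carbon to the alkene carbon that carries the ester group, and O9-C1 joins the sulfine oxygen to the methylene end. C3-S5 drops to a single bond, and C7-C1 drops to a single bond. S5-O9 is drawn as a single bond on both sides of the arrow, and the formal charges on S5 and O9 are absent from the product as drawn.

The product `COC(=O)[C@H:7]1[CH2:1][O:9][S:5][C@@:3]1(C)C1OCCO1` has a new five-membered ring containing adjacent sulfur and oxygen atoms. C3 now bears the methyl group, the dioxolane ring, S5 and C7. C7 bears the ester group, one hydrogen, C3 and C1, and C1 is a methylene between C7 and O9. C3 and C7 are drawn as stereocentres.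

Electronic energies in the gas phase, barriers from the separated molecules; both levels on geometries from B3LYP-D3(BJ)/def2-SVP. At B3LYP-D3(BJ)/def2-SVP this step's barrier is 5.8 kcal/mol, at B3LYP-D3(BJ)/def2-TZVP 16.9 kcal/mol: a move by +11.1 kcal/mol. The 423 steps of its class computed alike show +9.3 kcal/mol in the median for that change, eight of ten between +7.8 kcal/mol and +11.0 kcal/mol: this step lies over the upper end of that span. In eight of ten or more of these steps the class's median, added to the barrier at B3LYP-D3(BJ)/def2-SVP, gave the barrier at B3LYP-D3(BJ)/def2-TZVP to within 1.7 kcal/mol: on a next step of the class computed alike allow for that much. Tried on this step: 15.1 kcal/mol expected, 16.9 kcal/mol found at B3LYP-D3(BJ)/def2-TZVP: off by 1.8 kcal/mol, outside the allowance.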